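Study notes on this step, for my own later use. At the reactant end there are two separate molecules, and the whole reaction as drawn is `c1ccc([C:7]#[N+:4][S-:8])cc1.C1CC1[C:3]#[CH:6]>>c1ccc(-[c:7]2[n:4][s:8][cH:6][c:3]2C2CC2)cc1`.

As drawn, from left to right, this step is a 1,3-dipolar cycloaddition of a nitrile sulfide to an alkyne.

Reading the left side: C7 carries the phenyl ring and has a triple bond to N4. N4 bears the formal positive charge and is bonded to S8, which bears the formal negative charge. In the partner, C3 carries the cyclopropyl ring, C6 is the terminal carbon with the one alkyne hydrogen, and a triple bond joins the two.

Reading the right side: the product has a five-membered ring, with the phenyl and cyclopropyl rings on neighbouring ring carbons. The ring atoms are C7, N4, S8, C6 and C3. Two new bonds are drawn: C7-C3 forms and S8-C6 forms. The drawing pairs C7 with the substituted alkyne carbon and S8 with the terminal one. C6 keeps its hydrogen, and N4 stays bonded to S8. C7-N4 and C3-C6 are drawn as triple bonds on the left and as ring bonds on the right.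

Two conventions for everything below. The setting, unless another is named: electronic energy, B3LYP-D3(BJ)/def2-SVP, the gas phase, with a barrier measured from the complex of the two partners. Also, by bond order is meant the Wiberg bond order in the IAO basis.

Where along the path does the transition state lie? The transition state comes at 25% of the stretch of the path in which the bonds change.

The pairs to look at are C7 with C3 and S8 with C6. The point at 25% of the stretch of the path in which the bonds change has an electronic energy at B3LYP-D3(BJ)/def2-SVP in the gas phase of 15.9 kcal/mol above the complex of the two partners, with 2.33 Å for C7-C3 (bond order 0.23), 2.65 Å for S8-C6 (0.26).

How high is the climb? The calculation gives a barrier of 15.9 kcal/mol in electronic energy above the complex of the two partners at B3LYP-D3(BJ)/def2-SVP in the gas phase. Beside it stands a barrier of 18.2 kcal/mol in electronic energy above the complex of the two partners at ωB97M-V/def2-TZVP//B3LYP-D3(BJ)/def2-SVP in the gas phase.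

How far have the bond changes come at the transition state? Judged by how far the bond changes have come at the transition state, 20% on average (under 40% early, over 60% late), the transition state is early; the per cent of the stretch says where it lies on the way, which is another measure. For the path as a whole, the path runs in one stage.

Back to the same pairs, C7 with C3 and S8 with C6. The point at 97% of the stretch of the path in which the bonds change has an electronic energy at B3LYP-D3(BJ)/def2-SVP in the gas phase of 53.7 kcal/mol below the complex of the two partners, with 1.49 Å for C7-C3 (bond order 1.14), 1.89 Å for S8-C6 (1.10).

The path goes on beyond the point at 97% of that stretch: the energy there is still 16.8 kcal/mol above the minimum at the product end of the path. In the calculation the step has a -70.5 kcal/mol reaction energy in electronic energy between the minima at the two ends of the path at B3LYP-D3(BJ)/def2-SVP in the gas phase. With the geometries unchanged, a better level, ωB97M-V/def2-TZVP, gives this step a reaction energy of -78.7 kcal/mol.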